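Which bonds have to be made and broken, atom by atom, when `c1ccc([C:6]#[N+:5][N-:1][C:2](C2CC2)=[CH2:4])cc1>>c1ccc([C:6]2=[N:5][N:1]=[C:2](C3CC3)[CH2:4]2)cc1` is read from left to right?

As drawn, from left to right, this step is a 1,5-electrocyclisation of an N-vinyl nitrile imine.

The one bond to be made is C6-C4, and no bond is broken outright. The reactant is an open chain of five atoms, running C6, N5, N1, C2, C4. C6 is joined to N5 by a triple bond, N5 carries a formal positive charge, and N1 carries a formal negative charge. N1 is singly bonded to both N5 and C2, and C2 is doubly bonded to the end carbon C4. C6 bears a phenyl group, C2 bears a cyclopropyl group, and C4 is a methylene end with two hydrogens; N1 and N5 bear no substituent. The product is a neutral five-membered ring, closed by the new bond C6-C4. C6 has two neighbours in the reactant, N5 and a phenyl carbon, and three in the product, with C4 as the new one. C6-N5 drops to a double bond. N1-C2 rises to a double bond. C2-C4 drops to a single bond. C4 is a ring methylene in the product, singly bonded to C2 and C6. The formal charges on N5 and N1 are gone.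

The geometries come from B3LYP-D3(BJ)/def2-SVP and stay the same at both levels; reaction energies are differences between the reactant and the product, each at its lowest located minimum; all energies are electronic energies in the gas phase. This step's reaction energy reads -45.4 kcal/mol at M06-2X/def2-TZVP and -51.6 kcal/mol at ωB97M-V/def2-TZVP, a shift of -6.2 kcal/mol. Over 133 counted steps of this class, the shift has its median at -5.8 kcal/mol; -6.5 kcal/mol to -5.1 kcal/mol holds eight of ten; this step is among those counted and lies inside that span. With a further step of this class in hand, its reaction energy at M06-2X/def2-TZVP less 5.8 kcal/mol stands for the one at ωB97M-V/def2-TZVP, allowing 0.7 kcal/mol, as far as that span reaches from the median; the margin tells how well the one level can stand in for the other in this class, not how accurate either is. This step by the rule: -45.4 kcal/mol less 5.8 kcal/mol comes to -51.2 kcal/mol; at ωB97M-V/def2-TZVP the calculation gives -51.6 kcal/mol, a gap of 0.4 kcal/mol, inside the margin.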